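You ask what this step does to its atoms: which bonds change, and what does each reacting carbon carry at the end? Start from the reaction as drawn: `[OH+]=C([CH:4]=[CH2:9])/[C:2](F)=[CH:6]/c1ccccc1>>OC1=[C:2](F)[C@H:6](c2ccccc2)[CH2:9][CH+:4]1`. As drawn, from left to right, this step is a Nazarov cyclisation.

A fluorine atom sits on C2, and a phenyl group sits on C6, at the other end of the double bond from C2. C6 also carries one hydrogen. At the opposite end of the molecule, C9 is a methylene end with two hydrogens, doubly bonded to C4, which carries one hydrogen. Between C4 and C2 stands a central carbon, unlabelled, and this carbon bears the oxygen. That oxygen is doubly bonded to the central carbon, carries a hydrogen, and holds the formal positive charge of the reactant. The reactant is an open chain, with its carbon backbone running C9, C4, the central carbon, C2, C6, and a carbon-carbon double bond stands on each side of the protonated carbonyl group.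

The two ends of that backbone are C9 and C6. In this step the new bond C9-C6 forms. In the same step, C9-C4 drops to a single bond, and C2-C6 drops to a single bond.

The product holds a ring of five carbon atoms. The central carbon now bears a hydroxyl group and a double bond to C2, which still carries its fluorine. C6 carries the phenyl group and one hydrogen, and it is a stereocentre as drawn. C9 is a ring methylene, and C4 carries one hydrogen and the formal positive charge.

Barriers from the reactant at its lowest located minimum, in electronic energy, in the gas phase, on geometries optimised at B3LYP-D3(BJ)/def2-SVP. This step's barrier reads 23.5 kcal/mol at M06-2X/def2-TZVP and 21.8 kcal/mol at ωB97M-V/def2-TZVP, a move by -1.7 kcal/mol. In its class, 133 steps computed alike, the same change comes to -0.7 kcal/mol in the median and to between -1.4 kcal/mol and -0.2 kcal/mol in eight of ten: this step lies under the lower end of that span. The barrier at M06-2X/def2-TZVP with the class's median added came within 0.7 kcal/mol of the barrier at ωB97M-V/def2-TZVP in eight of ten or more of these steps: allow for as much on a next step of the class. For this step the sum did not come within the allowance: 22.8 kcal/mol, 1.0 kcal/mol from its barrier at ωB97M-V/def2-TZVP; taken as it is, the barrier at M06-2X/def2-TZVP misses that at ωB97M-V/def2-TZVP by 1.7 kcal/mol; this step is one of the 133 steps counted.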